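The forecaster could see the structures, the bonds that change, the level, the medium and what was asked; it could see no number from the calculation. The step as drawn is `C1(CCOCC1)N1CCC2(C[C@H]2C(N2CC[N:4](C3CCC3)CCC2)=O)CC1.[CH3:3][Br:2]>>O=C([C@@H]1CC12CCN(C1CCOCC1)CC2)N1CCC[N@+:4](C2CCC2)([CH3:3])CC1.[Br-:2]`.

The drawing shows a substitution of halide by a tertiary amine.

The substrate is a large molecule, but the drawing shows where to look. An amide carbonyl sits on a cyclopropane ring, and that ring shares one carbon with a six-membered ring whose nitrogen carries a tetrahydropyran ring. On the other side of the carbonyl lies a seven-membered ring with two nitrogens. One of them is the amide nitrogen, and the other bears a cyclobutyl group. That second nitrogen is N4. Two bonds change: N4-C3 forms and C3-Br2 breaks. In the product N4 bears four carbons and a positive charge, and bromide stands alone as the anion.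

The forecaster pictured the lone pair of N4 attacking the methyl carbon C3 and pushing bromide out. It reasoned that two neutral molecules become a pair of opposite charges with nothing around them to ease the change, and it expected this to raise the barrier. The forecaster thought N4 a fairly electron-rich nitrogen, and it reasoned that the flexible ring should keep the lone pair accessible. The cyclobutyl group was thought to stand moderately in the way of N4. The forecaster judged that a methyl carbon should be the easiest possible target and that bromide should leave readily. It argued that the electronic climb should come with an extra free-energy cost for bringing two molecules together. For the transition state the forecaster expected C3-Br2 to be stretched well past its normal length. It expected N4-C3 to remain longer than a normal ammonium bond, with considerable bonding to the nitrogen and a nearly planar methyl group.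

Now to the calculation. Both energies and geometries were obtained with OrbMol v2, which is a neural network potential. Energies are gas-phase free energy (low modes after Grimme, 1 atm and 298 K), measured from the separate molecules, where nothing else is named.

For this step, the computation finds a barrier that comes to 34.4 kcal/mol. The blind forecast of 25.0 kcal/mol for the barrier lay 9.4 kcal/mol too low. The path was followed from a single initial conformer.

Next come the two changing bonds, one at a time. GFN2-xTB yielded charges and Wiberg bond orders. The reactant bromomethane has C3-Br2 measuring 1.94 Å in the path's first minimum. The saddle point carries a C3-Br2 bond order of 0.56 at the saddle and a C3-Br2 distance of 2.46 Å at the transition state. The guess of 2.50 Å for C3-Br2 turned out 0.04 Å too long.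

Turning to the new bond, the product has N4-C3 of length 1.50 Å at the path's product end. The saddle point carries an N4-C3 bond order of 0.38 in the transition structure and an N4-C3 distance of 1.95 Å in the transition structure. The guess of 2.05 Å for N4-C3 came out 0.10 Å too long. The potential mimics ωB97M-V with def2-TZVPD.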